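The bonds to be made in `CC[C:6]#[N+:5][CH2-:4].C/[CH:8]=[CH:2]\C(F)(F)F>>CC[C:6]1=[N:5][CH2:4][C@H:8](C)[C@@H:2]1C(F)(F)F` are C6-C2 and C4-C8, and no pair of atoms loses its bond entirely.

As drawn, from left to right, this step is a 1,3-dipolar cycloaddition of a nitrile ylide to an alkene.

On the left stands the nitrile ylide, a chain of three atoms. C6 carries an ethyl group and is triply bonded to N5, which has a formal positive charge, and C4 is a methylene end with a formal negative charge. Its partner is a small alkene: C8 carries a methyl group and C2 a trifluoromethyl group, each has one hydrogen, and these two groups stand cis across the double bond. On the right stands a single neutral molecule, a cyclic imine with a five-membered ring that holds one nitrogen. C2-C8 drops to a single bond. The carbon-nitrogen triple bond of the ylide appears as a double bond in the product, and both formal charges are gone. In the product, C6 is the imine carbon, bonded to C2 and to its ethyl group. C4 is a ring methylene between N5 and C8. C8 and C2 are stereocentres, each drawn with a defined configuration and each bearing one hydrogen and its group.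

A reaction energy is the difference between the separate, relaxed molecules of the two sides; both levels are run on one set of geometries, from B3LYP-D3(BJ)/def2-SVP; electronic energies in the gas phase are used throughout.

For this step the calculation gives a reaction energy of -74.0 kcal/mol at B3LYP-D3(BJ)/def2-SVP and of -79.3 kcal/mol at ωB97M-V/def2-TZVP; the shift is -5.3 kcal/mol.

Among the 262 steps counted for this class, the same change of level shifts the reaction energy by -6.6 kcal/mol in the median, by -7.9 kcal/mol to -5.8 kcal/mol in eight of ten; this step, one of those counted, lies over that span.

On a further step of the class, take 6.6 kcal/mol off its reaction energy at B3LYP-D3(BJ)/def2-SVP to estimate the one at ωB97M-V/def2-TZVP, allowing 1.3 kcal/mol, that span's farthest reach from its median; the margin is on the shift between the two levels alone, not on how accurate either level is.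

Worked on this step, -74.0 kcal/mol less 6.6 kcal/mol makes -80.6 kcal/mol, against -79.3 kcal/mol at ωB97M-V/def2-TZVP, a gap of 1.3 kcal/mol, inside the margin; a step beyond the span's end nearer the median can still lie inside the margin, which is the span's longer side.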